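Every bond of both molecules stays in place through the step, each ring keeps its atoms, and the drawing of the start serves equally for the end. Case A is `[H]/N=C(\N)c1ccc2[nH]c(-c3cc([C@@H](CC(=O)O)C(=O)O)[cH:6][c:10](-[c:4]4[c:1]([OH:8])ccc(F)[cH:7]4)[c:5]3[OH:3])nc2c1`, a benzimidazole with an amidine group on its fused benzene ring; the carbon between its ring nitrogens bears a benzene ring, which in turn carries a chiral carbon with a carboxylic acid group and a carboxymethyl group. Case B is `O=C(c1ccccc1)c1c[c:15]([OH:14])[c:20](-[c:17]2[cH:12]c(Cl)cc[c:18]2[Cl:13])[c:16]([OH:19])c1`, a benzophenone whose carbonyl group sits on the ring carbon opposite C20. Each shows a rotation about the bond between two aromatic rings, by way of the flat form. The axis in each drawing is a single bond between ring carbons, C4-C10 in case A and C20-C17 in case B, and each end of that axis has a pair of ring carbons flanking it. OrbMol v2, a neural network potential, gave the numbers. The flanking carbons and what they bear come straight from the drawings. Around C4-C10 of case A, C5 bears a hydroxy group, C6 bears a hydrogen, C1 bears a hydroxy group and C7 bears a hydrogen. Next to the axis of case B, C18 bears a chlorine, C12 bears a hydrogen, C15 bears a hydroxy group and C16 bears a hydroxy group. Both sets hold a pair of hydroxy groups. Case A places them on opposite rings, while case B places both on the ring of C20 and leaves the ring of C17 with a chlorine and a hydrogen. Each molecule also has a halogen on a ring carbon beside a flank: fluorine next to C7 in case A, a further chlorine next to C12 in case B. Which atoms face each other when the rings pass?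

In the flat form of case A C1 lines up with C6, and C7 with C5. At the start the twist of one ring against the other of case A is about 55°, at the saddle point 0°, at the end about 55°. At the saddle point the torsion angle C1-C4-C10-C5 of case A comes to 180°. In case A, O8 belongs to the hydroxy group on C1, H6 sits on C6, H7 sits on C7, and O3 belongs to the hydroxy group on C5. Where C1 of case A passes C6, O8···H6 closes to 1.93 Å at the saddle point. Where C7 of case A passes C5, H7···O3 closes to 1.95 Å at the saddle point. C4-C10 of case A goes from 1.49 Å at the start to 1.50 Å at the saddle point and to 1.49 Å at the end. The angle C4-C10-C5 of case A goes from 121° at the start to 123° at the saddle point and to 120° at the end.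

At the saddle point C15 of case B faces C12 and C16 faces C18. The twist of one ring against the other of case B reads 7° at the saddle point, against about 75° at the start and about 70° at the end. At the saddle point the torsion C15-C20-C17-C18 of case B comes to 174°. In case B, O14 belongs to the hydroxy group on C15, H12 sits on C12, O19 belongs to the hydroxy group on C16, and Cl13 is the chlorine on C18. Where C15 of case B passes C12, the nearest approach is O14···H12 at 1.90 Å. At the saddle point, where C16 of case B meets C18, O19···Cl13 is down to 2.65 Å. C20-C17 of case B moves from 1.49 Å through 1.52 Å at the saddle point to 1.49 Å. The angle C16-C20-C17 of case B is 121° at the start, 127° at the saddle point and 121° at the end.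

Gas-phase electronic energy is meant, and barriers count from the first minimum. The step takes a climb of 7.6 kcal/mol to the saddle point for case A and a climb of 30.6 kcal/mol to the saddle point for case B. Each barrier comes from one starting conformer only. 0.2 kcal/mol parts the two ends of case A, which count as level. The two minima of case B lie 0.1 kcal/mol apart, too little to call one the lower. One saddle point was located for each molecule, and no further one was sought. Set against each other, the climbs part by a single figure. The barrier of case B is 23.0 kcal/mol higher than that of case A. The benzimidazole, the amidine group, the acid side chain and the benzoyl group all lie remote from the axis. The molecules differ far from the axis too, and the barriers include those differences. All these figures belong to the drawn geometries and to the named axis in each drawing. The potential imitates ωB97M-V/def2-TZVPD.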